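`C[C:2]#[N+:3][S-:7].[CH:1]#[CH:8]>>C[c:2]1[n:3][s:7][cH:8][cH:1]1`

`[CH:2]#[N+:3][S-:7].[CH:1]#[CH:8]>>[cH:2]1[n:3][s:7][cH:8][cH:1]1`

One class holds both reactions shown: taken from left to right as drawn, either one is a 1,3-dipolar cycloaddition of a nitrile sulfide to an alkyne.

One group changes between the two drawings: the methyl member has a methyl group on C2, and the hydrogen member has a hydrogen there. On the left-hand side of each reaction stand two separate molecules: the open chain of C2, N3 and S7, with a triple bond between C2 and N3, a positive charge on N3 and a negative charge on S7, and the alkyne made up of C1 and C8. On the right-hand side stands one neutral five-membered ring, running C2, N3, S7, C8, C1 and back to C2. Two bonds form in both reactions, C2-C1 and S7-C8. The triple bonds between C2 and N3 and between C1 and C8 are gone, and each of these atom pairs is joined by a ring bond. The formal charges are gone as well. The changed group sits directly on C2 on both sides, an atom whose bonds change.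

For both members the reaction energy is taken between the separate, relaxed molecules of the two sides, right-hand side less left-hand side; structures are not part of the comparison: reactants and products are the gas-phase ones in both media; a difference of 1.0 kcal/mol or less is too close to call; above that, the lower reaction energy is the more negative or less positive one; the reaction energies compared are electronic ones, from the single level B3LYP-D3(BJ)/def2-SVP. The reaction energies in the gas phase are -82.5 kcal/mol (the methyl member) and -86.9 kcal/mol (the hydrogen member); the two differ by 4.4 kcal/mol, with the hydrogen member the lower. For the reaction energy in a conductor-like polarizable continuum model of toluene the calculation returns -79.4 kcal/mol for the methyl member and -84.6 kcal/mol for the hydrogen member; the two differ by 5.2 kcal/mol, with the hydrogen member the lower. The difference, the hydrogen member's reaction energy less the methyl member's, is what a formal exchange would cost or give: the hydrogen member's reaction forwards together with the methyl member's backwards. The shifts from the gas phase to the conductor-like model of toluene are +3.1 kcal/mol (the methyl member) and +2.3 kcal/mol (the hydrogen member); the difference was -4.4 kcal/mol and becomes -5.2 kcal/mol: a change of 0.8 kcal/mol. Within the class (363 counted pairs from 281 reactions), signs aside, the median is 1.8 kcal/mol for a reaction energy's shift and 0.2 kcal/mol for a difference's change, and 0.6 kcal/mol bounds the change in eight pairs out of ten; 186 pairs can be ranked in the gas phase, and in the conductor-like model of toluene the ranking is unchanged in 176, reversed in none and lost, as too close, in 10; this pair is part of that count. For a pair of the class that was not counted, the difference in the gas phase is kept as the estimate in the conductor-like model of toluene, with 0.6 kcal/mol either way covering eight cases out of ten; in 176 of the 186 ranked pairs the lower member stays the same; one reaction energy alone shifts by 1.8 kcal/mol in the median, at least double the 0.2 kcal/mol of a difference; whether the continuum model is right in itself, these counts do not say. The rule, applied to this pair, misses by 0.8 kcal/mol, outside the 0.6 kcal/mol allowed; and the hydrogen member keeps the lower reaction energy from the gas phase to the conductor-like model of toluene.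

How often such an estimate holds was counted on some computed cases of the class; for further cases it may hold less often.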